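`C[Si:4](C)(C)[N:5](c1cccc(F)c1)[CH:7]=[O:1]`

You begin at N5 in the drawn step, `C[Si:4](C)(C)[N:5](c1cccc(F)c1)[CH:7]=[O:1]>>C[Si:4](C)(C)[O:1]/[CH:7]=[N:5]/c1cccc(F)c1`: three groups sit on this nitrogen, namely the silicon Si4 with its three methyl groups, a benzene ring with a fluorine meta to the nitrogen, and the carbon C7. The step drawn here, read from left to right, is a 1,3-shift of a silyl group from nitrogen to oxygen. What is the molecule on the left? It is a formamide: C7 bears one hydrogen and is double-bonded to O1, and O1 has C7 as its single neighbour. N5 carries no hydrogen, and its lone bond to silicon makes this a silylated amide. What stands on the right? It is a silyl imidate, an isomer of the left-hand molecule. O1 has two neighbours there, Si4 and C7, and N5 has two, C7 and the fluorinated ring. Which bonds are new on the product side, and which are gone? Si4-O1 forms, and Si4-N5 breaks. What happens between the two heteroatoms and the carbon that joins them? N5-C7 rises to a double bond, and C7-O1 drops to a single bond. Si4 passes from N5 to O1, and the trimethylsilyl group stands on an oxygen that is bonded to C7. One set of geometries, optimised at B3LYP-D3(BJ)/def2-SVP, serves both levels; electronic energies in the gas phase are used throughout; a reaction energy is the difference between the reactant and the product, each at its lowest located minimum. This step's reaction energy reads 2.0 kcal/mol at B3LYP-D3(BJ)/def2-SVP and 0.5 kcal/mol at B3LYP-D3(BJ)/def2-TZVP, a shift of -1.5 kcal/mol. For this class (198 counted steps), the median shift is -1.7 kcal/mol and eight of ten fall between -2.3 kcal/mol and -1.5 kcal/mol; this step is among those counted and lies at the upper end of that span. As to a further step of the class, the class's rule gives that step's reaction energy at B3LYP-D3(BJ)/def2-TZVP as the one at B3LYP-D3(BJ)/def2-SVP less 1.7 kcal/mol, usually to within 0.6 kcal/mol, as far as that span reaches from the median; such a margin covers the move from one level to the other and says nothing of the error left at the second. Worked on this step, 2.0 kcal/mol less 1.7 kcal/mol makes 0.3 kcal/mol; the value computed at B3LYP-D3(BJ)/def2-TZVP is 0.5 kcal/mol; the difference, 0.2 kcal/mol, is inside the margin.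

How often such an estimate holds was counted on some computed cases of the class; for further cases it may hold less often.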